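The (methoxycarbonyl)methyl member: `COC(=O)C[N+:6]([B-:7](F)(F)[CH2:5][CH:8]=[CH2:1])=[CH2:4]>>COC(=O)C[N:6]([B:7](F)F)[CH2:4][CH2:1][CH:8]=[CH2:5]`. The isopropyl member: `CC(C)[N+:6]([B-:7](F)(F)[CH2:5][CH:8]=[CH2:1])=[CH2:4]>>CC(C)[N:6]([B:7](F)F)[CH2:4][CH2:1][CH:8]=[CH2:5]`.

Read from left to right, both reactions drawn here are of one class: each is a transfer of the allyl group from boron to the imine carbon within the adduct of an allylborane with an imine, over a ring of six, giving an aminoborane.

Same in both members: the whole reacting core. N6 carries a formal plus charge and is doubly bonded to the methylene carbon C4 and singly bonded to B7. B7 carries a formal minus charge, two fluorines and an allyl group running C5, C8, C1, with its double bond at C1-C8. The carbon ends C1 and C4 meet: C1-C4 forms, and C5-B7 breaks. C1-C8 drops to a single bond, C8-C5 rises to a double bond, and N6-C4 drops to a single bond. The ring runs C1, C4, N6, B7, C5, C8. The one group changed is the substituent on N6: in the (methoxycarbonyl)methyl member a methylene carrying a methyl ester, in the isopropyl member a carbon carrying two methyl groups. N6 is a ring atom with neither C1-C4 nor C5-B7 on it, and it is directly bonded to C4, which gains a bond, and to B7, which loses one. Each product is a neutral aminoborane: N6 keeps its substituent and its bond to B7, B7 keeps two fluorines, and a four-carbon chain C4, C1, C8, C5 is attached to N6 through C4, ending in a terminal double bond at C8-C5.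

All barriers here come from one level, B3LYP-D3(BJ)/def2-SVP, in the gas phase; no structure is optimised anew for the other kind of energy: geometries and harmonic frequencies are those of B3LYP-D3(BJ)/def2-SVP; either member's barrier starts from the reactant at its lowest located minimum; two barriers that lie 1.0 kcal/mol or less apart count as too close to call; the free energies are for 298.15 K, each molecule taken as an ideal gas at 1 atm. The (methoxycarbonyl)methyl member's barrier stands at 4.4 kcal/mol and the isopropyl member's at 7.1 kcal/mol in electronic energy, a gap of 2.7 kcal/mol with the (methoxycarbonyl)methyl member as the lower. The barriers in free energy are 6.0 kcal/mol for the (methoxycarbonyl)methyl member and 8.9 kcal/mol for the isopropyl member; the gap is 2.9 kcal/mol, and the lower barrier is the (methoxycarbonyl)methyl member's. The change from electronic energy to free energy moves the (methoxycarbonyl)methyl member's barrier by +1.6 kcal/mol and the isopropyl member's by +1.8 kcal/mol; the gap between the two, counted as the isopropyl member's barrier less the (methoxycarbonyl)methyl member's, changes from +2.7 kcal/mol to +2.9 kcal/mol, by 0.2 kcal/mol. For the 182 pairs counted in this class, which 134 reactions make up, 1.6 kcal/mol is the median size of a barrier's move and 0.3 kcal/mol that of a gap's; eight of ten gaps move by 0.6 kcal/mol or less; 117 of the pairs have a gap that is called in electronic energy: in free energy the order is kept in 106 of these, turned round in none and too close to call in 11; this pair is among those counted. If a further pair of this class is in question, the gap in electronic energy carries over to free energy as it is, within 0.6 kcal/mol in eight cases of ten; a single barrier is another matter: its median move, 1.6 kcal/mol, is at least twice the gap's, 0.3 kcal/mol; these numbers leave aside how near the harmonic treatment comes to the truth. For this pair the gap's move is 0.2 kcal/mol: within the 0.6 kcal/mol that covers eight cases of ten; the order of the two holds, with the (methoxycarbonyl)methyl member the lower in electronic energy as in free energy.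

How often such an estimate holds was counted on some computed cases of the class; for further cases it may hold less often.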